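How high is the barrier for `n1ccccc1C(=O)N(C[CH:9]=[CH2:1])c1ncnc(OC)[c:7]1>>c1(C(=O)N2C[CH:9][CH2:1][c:7]3c2ncnc3OC)ncccc1`, and how long is the new bond at the transition state?

Begin with the drawing. C7 is a ring carbon of a pyrimidine, and it bears the radical. One ring neighbour of C7 holds the methoxy group, and the other holds the amide nitrogen. That nitrogen carries an acyl group with a pyridine ring and also the allyl group, in which C9 is the inner alkene carbon and C1 the methylene end. C1-C7 forms, C1-C9 falls to a single bond, and the radical appears on C9.

In kind, the step is a closure of a six-membered ring by an aryl radical onto an allyl group.

The forecaster reasoned that an aryl-type radical should be very reactive and that the closure should be strongly exothermic. It expected an early transition state. The forecaster judged that the electron-poor pyrimidine should keep the barrier low. The forecaster expected the tether to add a penalty because the allyl arm would have to curl so that C1 could reach the radical orbital. The forecaster expected the early transition state to leave the forming C1-C7 bond long.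

What does the transition state look like? The optimised structure shows a C1-C7 distance of 2.34 Å in the transition state. The guess of 2.30 Å for C1-C7 lay 0.04 Å too short. The alkene bond comes next, with C1-C9 measuring 1.32 Å at the start of the path, C1-C9 measuring 1.34 Å at the saddle point and C1-C9 measuring 1.49 Å at the path's end. The new bond shows C1-C7 of length 1.50 Å in the path's last minimum.

Now the energies. A neural network potential named OrbMol v2 yielded both energies and geometries. The measure is gas-phase electronic energy, from the path's first minimum. The computation gives a 3.0 kcal/mol barrier. The blind guess of 7.5 kcal/mol for the barrier proved 4.5 kcal/mol too high. The ring closure has a reaction energy that comes to -43.5 kcal/mol from start to end of the path. The path started from one starting conformer. The potential approximates ωB97M-V/def2-TZVPD.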